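Let us start at the board with the two molecules as drawn: `F[C:3]([CH:8]=[CH2:5])=[CH2:9].C/[N:1]=[CH:4]/C1CC1>>C[N:1]1[CH2:9][C:3](F)=[CH:8][CH2:5][C@H:4]1C1CC1`. What sits on the reacting atoms? Fluorine sits on C3, an inner carbon of the diene chain. C3 also holds the methylene end C9 by a double bond, and C8 holds the other methylene end, C5. In the second molecule, a methyl group stands on N1 and a cyclopropyl group on C4, the two atoms of the carbon-nitrogen double bond. Which bonds must change? C5-C4 forms and C9-N1 forms, so a six-membered ring closes. In the drawn product, C8-C3 rises to a double bond, while C5-C8, C3-C9 and C4-N1 each drop to a single bond. The step drawn here, read from left to right, is a hetero-Diels-Alder reaction of a diene with a heterodienophile.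

How high is the barrier of this step, and what exactly do you mean when you quote one? You need a convention before you can answer: what follows is electronic energy at ωB97M-V/def2-TZVP on geometries from B3LYP-D3(BJ)/def2-SVP in the gas phase, with each barrier counted from the separated molecules, wherever nothing else is named. On that footing, the step has to cross a 27.9 kcal/mol barrier above the separated molecules, in electronic energy at ωB97M-V/def2-TZVP//B3LYP-D3(BJ)/def2-SVP in the gas phase.

Now keep the saddle point and change the kind of energy. What do you get with zero-point energy? The calculation arrives at a 29.5 kcal/mol barrier above the separated molecules, in electronic energy with zero-point energy at ωB97M-V/def2-TZVP//B3LYP-D3(BJ)/def2-SVP in the gas phase. Enthalpy is the next kind, and for it you can quote a 28.8 kcal/mol barrier above the separated molecules, in enthalpy at ωB97M-V/def2-TZVP//B3LYP-D3(BJ)/def2-SVP in the gas phase. And free energy? The harmonic treatment yields a 42.6 kcal/mol barrier above the separated molecules, in free energy (harmonic, 1 atm) at ωB97M-V/def2-TZVP//B3LYP-D3(BJ)/def2-SVP in the gas phase. Handle the low modes by Grimme's scheme and you have a 43.1 kcal/mol barrier above the separated molecules, in free energy (low modes after Grimme, 1 atm) at ωB97M-V/def2-TZVP//B3LYP-D3(BJ)/def2-SVP in the gas phase.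

One more choice remains. A standard state is the reference concentration, fixed by convention, at which each dissolved species is counted in a free energy. With that reference changed, the harmonic value becomes a 40.7 kcal/mol barrier above the separated molecules, in free energy (harmonic, 1 M) at ωB97M-V/def2-TZVP//B3LYP-D3(BJ)/def2-SVP in the gas phase. Grimme's scheme, on the same reference, gives a 41.2 kcal/mol barrier above the separated molecules, in free energy (low modes after Grimme, 1 M) at ωB97M-V/def2-TZVP//B3LYP-D3(BJ)/def2-SVP in the gas phase. Now look at the level that supplied the geometries. There, going from electronic energy to free energy (low modes after Grimme, 1 M) at B3LYP-D3(BJ)/def2-SVP in the gas phase raises the barrier, counted from the separated molecules, by 13.3 kcal/mol.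

What happens if you hold the geometries and swap the level? The barrier in electronic energy above the separated molecules in the gas phase, always with the saddle point and the minima on both sides as optimised at B3LYP-D3(BJ)/def2-SVP, comes to 21.1 kcal/mol at B3LYP-D3(BJ)/def2-SVP, 22.1 kcal/mol at B3LYP-D3(BJ)/6-31G(d), 22.3 kcal/mol at PBE0-D3(BJ)/def2-TZVP, 26.2 kcal/mol at ωB97X-D/6-311+G(d,p) and 27.9 kcal/mol at ωB97M-V/def2-TZVP. Now set each one against the level of the geometries. Start with a change of basis set alone: in electronic energy in the gas phase, the change from B3LYP-D3(BJ)/def2-SVP to B3LYP-D3(BJ)/6-31G(d)//B3LYP-D3(BJ)/def2-SVP moves the barrier, counted from the separated molecules, by 1.0 kcal/mol: the two values count as about the same. Next comes a change of functional and basis set: in electronic energy in the gas phase, the change from B3LYP-D3(BJ)/def2-SVP to PBE0-D3(BJ)/def2-TZVP//B3LYP-D3(BJ)/def2-SVP raises the barrier, counted from the separated molecules, by 1.2 kcal/mol. The third comparison runs the same way: in electronic energy in the gas phase, the change from B3LYP-D3(BJ)/def2-SVP to ωB97X-D/6-311+G(d,p)//B3LYP-D3(BJ)/def2-SVP raises the barrier, counted from the separated molecules, by 5.1 kcal/mol.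

Where does the step lead? The path ends with a reaction energy of -30.2 kcal/mol between the minima at the two ends of the path, in electronic energy at ωB97M-V/def2-TZVP//B3LYP-D3(BJ)/def2-SVP in the gas phase. The calculation also gives a reaction energy of -28.3 kcal/mol between the minima at the two ends of the path, in electronic energy at B3LYP-D3(BJ)/def2-SVP in the gas phase.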